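What could the forecaster see, and what not? It saw the two drawn structures, `C[c:3]1[cH:8][nH:5][c:4](=O)[nH]1` and `[H]/N=C/C1(C)NC1=O`, the list of bonds that change, and the method to be used. It saw no energy, no length and no bond order.

The structures alone say this much. The reactant is a ring of five atoms that carries a methyl group on C3 and a carbonyl group at C4. In the product, C4 is no longer attached to N5. The bond C4-C3 forms and the bond N5-C4 breaks. N5 stays on C8 as an imine outside the new ring, and C3 now bears the methyl group, the imine arm and two ring bonds.

How high should the climb be? The forecaster reasoned that the reactant would give up the stabilisation of its cyclic conjugation. It thought that the small ring of the product would add to the cost. The methyl group and the carbonyl oxygen were expected to give some relief, and the forecaster judged that this relief would count for little against the cost. A very high barrier was therefore expected.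

Where should the saddle point lie? The forecaster argued that a product lying high above the reactant should make the transition state look like the product. It expected the new carbon-carbon bond to be substantially made there. The old bond to nitrogen was expected to be stretched but still intact, since the forecaster pictured C4 keeping its grip on N5 while reaching for C3. The breaking distance should then be the shorter of the two.

What has to be known to test the geometry? The distances around C4 come up for inspection, within the ring of four reacting atoms at the saddle point. The optimised saddle point has C4-C3 measuring 2.07 Å at the transition state, and the forecast of 1.95 Å for C4-C3 came out 0.12 Å too short, which counts as a hit. The other distance is the one to nitrogen. The same structure shows N5-C4 measuring 2.29 Å. The forecast of 1.85 Å for N5-C4 came out 0.44 Å too short. The guess that the breaking distance would be the shorter of the two does not hold.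

Distances do not say how much bonding remains, and a convention is needed for that: by bond order is meant the Wiberg bond order in the IAO basis, by charge the IAO charge, at B3LYP-D3(BJ)/def2-SVP. On this count, C4-C3 has made 24% of its change in bond order at the transition state, while N5-C4 has made 83% of its change in bond order. The new carbon-carbon bond is thus less fully made than the forecaster expected. For the pair, the two forming and breaking bonds have made 54% of their change in bond order on average. As to the position of the saddle point, the blind forecast that the transition state would be late does not hold: the transition state is central.

What remains is the energy, and an energy needs a reference: barriers are counted from the minimum at the reactant end of the path; unless something else is named they are given in electronic energy, in the gas phase, at ωB97M-V/def2-TZVP//B3LYP-D3(BJ)/def2-SVP. Does the choice of functional matter here? The calculation finds a barrier of 86.7 kcal/mol in electronic energy above the minimum at the reactant end of the path at M06-2X/def2-TZVP//B3LYP-D3(BJ)/def2-SVP in the gas phase. The reference method gives a barrier of 85.4 kcal/mol in electronic energy above the minimum at the reactant end of the path at ωB97M-V/def2-TZVP//B3LYP-D3(BJ)/def2-SVP in the gas phase. The blind forecast of 68.0 kcal/mol for the barrier in electronic energy above the minimum at the reactant end of the path at ωB97M-V/def2-TZVP//B3LYP-D3(BJ)/def2-SVP in the gas phase came out 17.4 kcal/mol too low.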